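Four bonds are at issue in `C[C:1]1=[C:5](C)CN[CH:3]=[N:7]1>>C[C:1]1=[N:7][CH:3]2NC[C:5]21C`: C5-C3, C1-C5, C1-N7 and C3-N7. In this step a carbon-carbon bond forms, a carbon-nitrogen single bond becomes a double bond, a carbon-carbon double bond becomes a single bond and a carbon-nitrogen double bond becomes a single bond; the steps of its class, steps that start from one molecule, taken from a public data set and computed anew, all share this pattern of bonds between the same elements. Membership goes by the changing bonds and by which of them share an atom, not by what else the molecule bears; the largest member has 10 non-hydrogen atoms.

What is the starting molecule? It is one six-membered ring, and its atoms run C1, C5, a methylene group, an amine nitrogen, C3 and N7. Its two double bonds are C1-C5 and C3-N7.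

What sits at the reacting atoms? C1 bears a methyl group, and its ring neighbours are C5 and N7. C5 bears a methyl group of its own and the methylene group. C3 bears one hydrogen and the amine nitrogen. N7 bears no hydrogen, and its neighbours are C1 and C3.

Which atoms meet? C5 and C3 are linked through two atoms on either side: C1 and N7 on one, the methylene group and the amine nitrogen on the other. A new bond, C5-C3, forms across the ring. C1-C5 drops to a single bond, C1-N7 rises to a double bond, and C3-N7 drops to a single bond.

What is new in the product? `C[C:1]1=[N:7][CH:3]2NC[C:5]12C` has two four-membered rings that share the C5-C3 bond. C5 now has four carbon neighbours, C3 bears C5 beside its hydrogen and two nitrogens, and C1-N7 is the one double bond.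

Both barriers count from the minimum at the reactant end of the path, at B3LYP-D3(BJ)/def2-SVP in the gas phase, with geometries and harmonic frequencies of that level; in this class one molecule passes through the saddle point. The zero-point energy is the vibrational energy left at absolute zero; the saddle point's share less the starting point's is added to the electronic barrier. This step's barrier: 69.1 kcal/mol in electronic energy, 67.0 kcal/mol with zero-point energy; the correction is -2.1 kcal/mol. Counted over 190 of the class's steps, the correction has a median of -0.9 kcal/mol; the middle four fifths reach from -1.7 kcal/mol to -0.4 kcal/mol; the step told here lies under that range. A margin of 0.8 kcal/mol around the electronic barrier less 0.9 kcal/mol took in at least four in five of these steps: keep it for a further step. Tried on this step: 69.1 kcal/mol with 0.9 kcal/mol taken off comes to 68.2 kcal/mol; the calculation gives 67.0 kcal/mol: 1.2 kcal/mol off, outside the margin.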